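The azide `N#CC[N:8]=[N+:5]=[N-:7]` carries a cyanomethyl group on N8, with N5 in the middle of the nitrogen chain and N7 at its free end. The alkyne `Fc1ccc(C[C:6]#[CH:9])cc1` carries a benzyl group with a ring fluorine on C6, and C9 bears hydrogen. The step as drawn is `N#CC[N:8]=[N+:5]=[N-:7].Fc1ccc(C[C:6]#[CH:9])cc1>>N#CC[n:8]1[n:5][n:7][c:6](Cc2ccc(F)cc2)[cH:9]1`. N8-C9 and N7-C6 form as new bonds. The drawn product has a five-membered ring of three nitrogen atoms and two carbon atoms. As drawn, from left to right, this step is a 1,3-dipolar cycloaddition of an azide to an alkyne.

The forecaster reasoned that the cyanomethyl group on N8 would lower the frontier orbitals of the azide somewhat. That group should make the azide slightly more reactive toward an unactivated alkyne. The forecaster judged that the fluorinated ring would change the electronics of C6 and C9 very little. It assumed neither partner to be strongly polarized. The forecaster expected a barrier a bit below that of two unactivated partners. It expected two pi bonds to become two sigma bonds as the new ring closes. The forecaster reasoned that losing the high-energy azide arrangement would add further driving force, and it expected a strongly exothermic step.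

The first question is how high the saddle point lies. For the energies that follow, the level is ωB97M-V/def2-TZVP//B3LYP-D3(BJ)/def2-SVP in the gas phase, the energies are given in electronic energy and a barrier is counted from the separated molecules, unless something else is named. The calculation places the saddle point at a barrier of 19.4 kcal/mol above the separated molecules, in electronic energy at ωB97M-V/def2-TZVP//B3LYP-D3(BJ)/def2-SVP in the gas phase. As to the height of that saddle point, the blind forecast of 25.5 kcal/mol for the barrier in electronic energy above the separated molecules at ωB97M-V/def2-TZVP//B3LYP-D3(BJ)/def2-SVP in the gas phase lies 6.1 kcal/mol over the calculated value.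

The kind of energy is the next choice. With zero-point energy the saddle point shows a barrier of 20.3 kcal/mol above the separated molecules, in electronic energy with zero-point energy at ωB97M-V/def2-TZVP//B3LYP-D3(BJ)/def2-SVP in the gas phase. Enthalpy brings a barrier of 20.0 kcal/mol above the separated molecules, in enthalpy at ωB97M-V/def2-TZVP//B3LYP-D3(BJ)/def2-SVP in the gas phase. The step then carries a barrier of 31.9 kcal/mol above the separated molecules, in free energy (harmonic, 1 atm) at ωB97M-V/def2-TZVP//B3LYP-D3(BJ)/def2-SVP in the gas phase. Treating the low modes after Grimme gives a barrier of 33.6 kcal/mol above the separated molecules, in free energy (low modes after Grimme, 1 atm) at ωB97M-V/def2-TZVP//B3LYP-D3(BJ)/def2-SVP in the gas phase. The standard state of a free energy for dissolved species is a concentration of a mole of each species in every litre. On that footing the harmonic treatment yields a barrier of 30.0 kcal/mol above the separated molecules, in free energy (harmonic, 1 M) at ωB97M-V/def2-TZVP//B3LYP-D3(BJ)/def2-SVP in the gas phase. The treatment of low modes after Grimme yields a barrier of 31.7 kcal/mol above the separated molecules, in free energy (low modes after Grimme, 1 M) at ωB97M-V/def2-TZVP//B3LYP-D3(BJ)/def2-SVP in the gas phase.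

Where the count starts is a further choice, and the complex of the two partners offers a second zero at the reactant end of the path. From that minimum the climb amounts to a barrier of 24.6 kcal/mol above the complex of the two partners, in electronic energy at ωB97M-V/def2-TZVP//B3LYP-D3(BJ)/def2-SVP in the gas phase. The same zero carries a barrier of 26.0 kcal/mol above the complex of the two partners, in free energy (harmonic, 1 atm) at ωB97M-V/def2-TZVP//B3LYP-D3(BJ)/def2-SVP in the gas phase. Counted from the complex of the two partners the barrier in electronic energy at B3LYP-D3(BJ)/def2-SVP in the gas phase is 7.0 kcal/mol higher than counted from the separated molecules. One caution: in a basis of this size each partner borrows the other's basis functions once the two are close, which lowers the complex and the transition state by a few kcal/mol against the separated molecules (basis-set superposition).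

The last question is where the step leads. The path has a reaction energy that comes to -69.1 kcal/mol between the minima at the two ends of the path, in electronic energy at ωB97M-V/def2-TZVP//B3LYP-D3(BJ)/def2-SVP in the gas phase. The geometry method gives a reaction energy that comes to -68.2 kcal/mol between the minima at the two ends of the path, in electronic energy at B3LYP-D3(BJ)/def2-SVP in the gas phase. The two sides show a reaction energy that comes to -74.2 kcal/mol between the separate, relaxed molecules of the two sides, in electronic energy at ωB97M-V/def2-TZVP//B3LYP-D3(BJ)/def2-SVP in the gas phase. The blind forecast of -62.0 kcal/mol for the reaction energy in electronic energy between the separate, relaxed molecules of the two sides at ωB97M-V/def2-TZVP//B3LYP-D3(BJ)/def2-SVP in the gas phase lies 12.2 kcal/mol over the calculated value.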